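Start with what sits where: in `CCC[C@:9]1(c2ccccc2)[CH2:7][C:8](=O)[O:1]1>>CCC[C:9](c1ccccc1)=[O:1].O=[C:8]=[CH2:7]`, a propyl group and a phenyl group both sit on C9, and its ring neighbour C7 is a methylene carrying two hydrogens. As drawn, from left to right, this step is a [2+2] cycloreversion of a beta-lactone to a ketene and a carbonyl compound.

The reactant `CCC[C@:9]1(c2ccccc2)[CH2:7][C:8](=O)[O:1]1` is a four-membered ring made of O1, C8, C7 and C9. C8 is the carbonyl carbon of the ring: it bears an exocyclic oxygen, which has no label and stays bonded to C8 on both sides of the arrow. O1 is the ring oxygen, bonded to C8 and C9, and O1-C8 is the ester linkage of the lactone. C9 carries four different substituents: O1, C7, the propyl chain and the phenyl ring. It is the one stereocentre drawn. C7 links C9 to C8. Neither the propyl chain nor the phenyl ring has a labelled atom, and both stay on C9.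

Two bonds break: C7-C9 and O1-C8. They share no atom, and cutting them leaves two fragments, one holding C9 and O1, the other holding C7, C8 and the carbonyl oxygen. No connection appears between atoms that were unbonded in the ring. C9-O1 rises to a double bond, and C7-C8 rises to a double bond. The ketone `CCC[C:9](=[O:1])c1ccccc1` has C9 as its carbonyl carbon, bearing phenyl, propyl and O1, and C9 is no longer a stereocentre. In the ketene `[CH2:7]=[C:8]=O`, C8 bears double bonds to C7 and to its oxygen, and C7 keeps its two hydrogens.

In this class one molecule passes through the saddle point; level, geometries and harmonic frequencies: B3LYP-D3(BJ)/def2-SVP, gas phase; both barriers count from the reactant at its lowest located minimum. Added here is the change in zero-point energy, the energy that a molecule's vibrations keep even at absolute zero. A correction of -2.6 kcal/mol leads from 47.4 kcal/mol in electronic energy to 44.8 kcal/mol with zero-point energy. 166 reactions of the class are counted: their median correction is -3.0 kcal/mol, and four of five run from -3.5 kcal/mol to -2.6 kcal/mol. What to try on a further reaction of the class: take off 3.0 kcal/mol, allow a margin of 0.5 kcal/mol; at least four cases in five stayed inside that. For this reaction the median correction gives 44.4 kcal/mol, the computed barrier 44.8 kcal/mol: a gap of 0.4 kcal/mol, inside the margin.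

How often such an estimate holds was counted on some computed cases of the class; for further cases it may hold less often.

On the same geometries the more reliable ωB97M-V/def2-TZVP gives this step an electronic barrier of 54.5 kcal/mol.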